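Which bonds, named by their atom labels, have to be made and broken in `FC(F)(F)[C:3]#[N+:9][O-:4].C1CC[C:2](=[S:6])C1>>FC(F)(F)[C:3]1=[N:9][O:4][C:2]2(CCCC2)[S:6]1`, and what stands on each side of the step?

The step drawn here, read from left to right, is a 1,3-dipolar cycloaddition of a nitrile oxide to a thiocarbonyl group.

Two bonds form: C3-S6 and O4-C2. The bond C3-N9, drawn triple on the left, drops to a double bond, and S6-C2, drawn double on the left, drops to a single bond. No atom pair bonded on the left comes apart on the right.

Two molecules stand on the left. One is `[O-:4][N+:9]#[C:3]C(F)(F)F`, trifluoroacetonitrile oxide, with a formal positive charge on N9, a formal negative charge on O4 and the trifluoromethyl group on C3. The other is `[S:6]=[C:2]1CCCC1`, cyclopentanethione, in which C2 is a member of a five-membered carbon ring and S6 is the thiocarbonyl sulfur. One molecule stands on the right, `FC(F)(F)[C:3]1=[N:9][O:4][C:2]2(CCCC2)[S:6]1`, and it carries no formal charges. Its new ring has five members: C3, N9, O4, C2 and S6. C2 is a spiro centre, shared between this new ring and the carbon ring of the thione.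

The two reaction energies told here are taken between the separate, relaxed molecules of the two sides, as the product side's energy less the reactant side's; everything here is at B3LYP-D3(BJ)/def2-SVP in the gas phase, the geometries and harmonic frequencies too; the class is one in which two molecules become one. This step's reaction energy is -42.9 kcal/mol in electronic energy and -40.0 kcal/mol with zero-point energy: a correction of +2.9 kcal/mol. The correction is a change in zero-point energy, the energy that every vibration keeps even at absolute zero: one molecule made from two has more vibrations than the two had together. For the 22,029 computed steps of whatever class in which two molecules become one, the largest with 28 non-hydrogen atoms, the corrections centre on a median of +4.5 kcal/mol, with four in five between +3.4 kcal/mol and +5.6 kcal/mol; where no class is known, add 4.5 kcal/mol to the electronic reaction energy and keep a margin of 1.1 kcal/mol. That margin comes from the classes counted, most of them cycloadditions, and holds less often outside them. Narrowed to this class (71 counted steps) the median correction is +3.1 kcal/mol and four in five fall between +2.5 kcal/mol and +4.1 kcal/mol; the step told here stands inside that range. The class's rule gives a further step's reaction energy with zero-point energy as its electronic reaction energy plus 3.1 kcal/mol, give or take 1.0 kcal/mol (how far that range reaches from its median); neither margin says how accurate a reaction energy is at this level: each measures the spread of the correction. The coarser rule, worked on this step, gives -38.4 kcal/mol where the calculation has -40.0 kcal/mol: 1.6 kcal/mol apart, outside the coarser rule's margin of 1.1 kcal/mol. By the class's median, -42.9 kcal/mol plus 3.1 kcal/mol, the estimate for this step is -39.8 kcal/mol: a gap of 0.2 kcal/mol to the computed -40.0 kcal/mol, inside the class's margin of 1.0 kcal/mol; here the class's rule comes nearer. On the same geometries the more reliable ωB97M-V/def2-TZVP gives this step an electronic reaction energy of -51.2 kcal/mol.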